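Across `O=[C:2](CO)[NH:3][CH3:5]>>O=[C:2](CO)[NH2+:3][CH2-:5]`, N3-H5 forms and C5-H5 breaks. The class of this step gathers steps that start from one molecule, drawn from two public data sets and recomputed at one level, in each of which, as here, a hydrogen-nitrogen bond forms and a carbon-hydrogen bond breaks. For the class it counts which bonds change and which of them share an atom, nothing else in the molecule; no member has more than 9 non-hydrogen atoms.

The reactant, `[CH3:5][NH:3][C:2](=O)CO`, is an open-chain secondary amide. Its carbonyl carbon, C2, bears a doubly bonded oxygen, a hydroxymethyl group and the amide nitrogen N3. N3 carries three substituents as drawn: C2, one hydrogen without a label, and the methyl carbon C5. C5 carries three hydrogens, and H5 is one of them. The molecule is neutral, and no atom in it bears a formal charge. H5 is drawn on C5 in the reactant and on N3 in the product. These two atoms are directly bonded, so the atom that gives up H5 and the atom that receives it are neighbours. One molecule enters the step and one leaves it, and the drawing holds no second partner. In the product, `[CH2-:5][NH2+:3][C:2](=O)CO`, the new N3-H5 bond gives N3 two hydrogens and a formal positive charge, while C5 is left with two hydrogens and a formal negative charge. These two formal charges stand on adjacent atoms, and the net charge of the molecule is zero.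

Both barriers count from the minimum at the reactant end of the path, at B3LYP-D3(BJ)/def2-SVP, with geometries and harmonic frequencies of that level, as an ideal gas at 298.15 K and 1 atm; in this class one molecule passes through the saddle point. A Gibbs free energy of activation adds to the electronic barrier the changes in zero-point energy, thermal enthalpy and, times minus the temperature, entropy. -5.2 kcal/mol: that is the correction of this step, whose barrier is 99.8 kcal/mol in electronic energy and 94.6 kcal/mol in free energy. One molecule keeps its translation and nearly all its rotation: the entropy term alone comes to -0.8 kcal/mol. In the 197 steps counted for this class the median correction is -3.7 kcal/mol, four in five from -4.4 kcal/mol to -3.0 kcal/mol; this step's correction lies under that range. With 3.7 kcal/mol taken off, the electronic barrier met the barrier in free energy within 0.7 kcal/mol in at least four of five counted steps; the same serves for a further step of the class. What the median correction gives here, 96.1 kcal/mol, misses the computed 94.6 kcal/mol by 1.5 kcal/mol: outside the margin.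

How often such an estimate holds was counted on some computed cases of the class; for further cases it may hold less often.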